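`C[CH2:5][OH:8].Fc1c(F)c(F)c([C:9](C2CC2)=[O:2])c(F)c1F`

The carbonyl carbon C9 of the ketone carries a pentafluorophenyl ring and a cyclopropyl ring. In ethanol, C5 carries a methyl group, the hydroxyl oxygen O8 and H5, and O8 bears H8. The step as drawn is `C[CH2:5][OH:8].Fc1c(F)c(F)c([C:9](C2CC2)=[O:2])c(F)c1F>>C[CH:5]=[O:8].Fc1c(F)c(F)c([C@@H:9](C2CC2)[OH:2])c(F)c1F`. As drawn, from left to right, this step is an uncatalysed transfer of two hydrogens from an alcohol to a carbonyl group. The H5-C5 and O8-H8 bonds break, while H5-C9 and H8-O2 form. C5-O8 rises to a double bond and C9-O2 drops to a single bond.

The forecaster pictured both hydrogens moving in a single event. It reasoned that such a double transfer would be demanding. It expected the pentafluorophenyl ring to make C9 a better hydride acceptor. The cyclopropyl group should oppose this weakly, and the methyl group on C5 should ease the loss of hydride a little. The forecaster concluded that the barrier would remain demanding despite this help. The forecaster reasoned that oxidising a primary alcohol while reducing a ketone would cost energy, since aldehydes should be less stabilised than ketones. The electron-poor ring should narrow this cost, while the cyclopropyl group should widen it. It expected a result close to thermoneutral and slightly endothermic.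

For what follows, here the level is ωB97M-V/def2-TZVP//B3LYP-D3(BJ)/def2-SVP in the gas phase, energies are told in electronic energy and a barrier is measured from the separated molecules, save where something else is named. The calculation assigns the saddle point a 29.5 kcal/mol barrier in electronic energy above the separated molecules at ωB97M-V/def2-TZVP//B3LYP-D3(BJ)/def2-SVP in the gas phase. The blind forecast of 45.0 kcal/mol for the barrier in electronic energy above the separated molecules at ωB97M-V/def2-TZVP//B3LYP-D3(BJ)/def2-SVP in the gas phase turned out 15.5 kcal/mol too high.

From where is the barrier counted? The same saddle point also carries a 36.3 kcal/mol barrier in electronic energy above the complex of the two partners at ωB97M-V/def2-TZVP//B3LYP-D3(BJ)/def2-SVP in the gas phase. Counted from the complex of the two partners the barrier in electronic energy at B3LYP-D3(BJ)/def2-SVP in the gas phase is 11.2 kcal/mol higher than counted from the separated molecules. The depth of the complex is no sharp number here: in a double-zeta basis close partners borrow each other's basis functions, and that lowers both the complex and the transition state by a few kcal/mol against the separated molecules.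

The structures themselves can stay fixed while the method changes. Level after level on the same structures (the saddle point and the minima on both sides, from B3LYP-D3(BJ)/def2-SVP), the barrier in electronic energy above the separated molecules in the gas phase reads 20.7 kcal/mol at B3LYP-D3(BJ)/def2-SVP, 24.6 kcal/mol at B3LYP-D3(BJ)/6-31G(d), 28.7 kcal/mol at M06-2X/def2-TZVP, 23.6 kcal/mol at ωB97X-D/def2-SVP and 29.5 kcal/mol at ωB97M-V/def2-TZVP. Taken one at a time, with B3LYP-D3(BJ)/def2-SVP as the reference, B3LYP-D3(BJ)/6-31G(d)//B3LYP-D3(BJ)/def2-SVP gives a barrier, counted from the separated molecules, that is 3.9 kcal/mol higher, in electronic energy in the gas phase. Next, with B3LYP-D3(BJ)/def2-SVP as the reference, ωB97X-D/def2-SVP//B3LYP-D3(BJ)/def2-SVP gives a barrier, counted from the separated molecules, that is 2.9 kcal/mol higher, in electronic energy in the gas phase. Likewise, with B3LYP-D3(BJ)/def2-SVP as the reference, M06-2X/def2-TZVP//B3LYP-D3(BJ)/def2-SVP gives a barrier, counted from the separated molecules, that is 8.0 kcal/mol higher, in electronic energy in the gas phase.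

Continuum solvent enters last. At B3LYP-D3(BJ)/def2-SVP, in electronic energy, a conductor-like polarizable continuum model of toluene in place of the gas phase raises the barrier, counted from the separated molecules, by 1.5 kcal/mol, and at B3LYP-D3(BJ)/def2-SVP, in electronic energy, the SMD (solvation model based on density) continuum model of toluene in place of the gas phase raises the barrier, counted from the separated molecules, by 1.5 kcal/mol. At B3LYP-D3(BJ)/def2-SVP, in electronic energy, a conductor-like polarizable continuum model of acetonitrile in place of the gas phase raises the barrier, counted from the separated molecules, by 2.7 kcal/mol, and at B3LYP-D3(BJ)/def2-SVP, in electronic energy, the SMD (solvation model based on density) continuum model of acetonitrile in place of the gas phase raises the barrier, counted from the separated molecules, by 2.2 kcal/mol.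

What remains is where the step leads. The step has a reaction energy that comes to 1.5 kcal/mol in electronic energy between the separate, relaxed molecules of the two sides at ωB97M-V/def2-TZVP//B3LYP-D3(BJ)/def2-SVP in the gas phase. The blind forecast of 2.0 kcal/mol for the reaction energy in electronic energy between the separate, relaxed molecules of the two sides at ωB97M-V/def2-TZVP//B3LYP-D3(BJ)/def2-SVP in the gas phase turned out 0.5 kcal/mol too high, which counts as a hit. The path has a reaction energy that comes to 1.0 kcal/mol in electronic energy between the minima at the two ends of the path at ωB97M-V/def2-TZVP//B3LYP-D3(BJ)/def2-SVP in the gas phase. It also has a reaction energy that comes to 1.7 kcal/mol in electronic energy between the minima at the two ends of the path at B3LYP-D3(BJ)/def2-SVP in the gas phase.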